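`CS[C:8](=[S:3])[O:6][C@@H:9](CC(C)C)[CH3:5]`

On the left stands a xanthate ester of a secondary alcohol. The thiocarbonyl carbon C8 carries three groups: the sulfur S3 through a double bond, a methylthio group, and the oxygen O6. O6 leads on to C9, a stereocentre that bears one hydrogen, an isobutyl group and the methyl carbon C5. C5 has three hydrogens, and H5 is the one named among them. Written out with its labels, the reaction is `CS[C:8](=[S:3])[O:6][C@@H:9](CC(C)C)[CH3:5]>>CS[C:8]([SH:3])=[O:6].CC(C)C[CH:9]=[CH2:5]`. The step drawn here, read from left to right, is a Chugaev elimination.

One molecule gives two. The atoms taking part are S3, C8, O6, C9, C5 and H5, while the methylthio group on C8 and the isobutyl group on C9 stand outside the change as drawn. Two bonds break and one forms in the same step. S3 takes H5 from the methyl carbon: H5-S3 forms and H5-C5 breaks. C9-O6 breaks, which parts the alkyl piece from the xanthate piece. At the saddle point the reacting atoms form a ring of six atoms, running S3, H5, C5, C9, O6, C8 and back to S3.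

In the small product, `CS[C:8](=[O:6])[SH:3]`, O6-C8 rises to a double bond and C8-S3 drops to a single bond, so C8 now bears a carbonyl oxygen, the methylthio group and a thiol sulfur. In the alkene, `[CH2:5]=[CH:9]CC(C)C`, C5-C9 rises to a double bond. C9 bears its hydrogen and the isobutyl group, and C5 is a methylene end, so the stereocentre at C9 is gone.

Counted from the reactant at its lowest located minimum: electronic energies, gas phase, geometries from B3LYP-D3(BJ)/def2-SVP throughout. This step's barrier reads 44.1 kcal/mol at M06-2X/def2-TZVP and 43.0 kcal/mol at ωB97M-V/def2-TZVP, a move by -1.1 kcal/mol. The class's own record, 73 steps computed alike: a median move of -1.6 kcal/mol, eight of ten from -2.0 kcal/mol to -1.1 kcal/mol: this step lies at the upper edge of that span. What to allow for on a next step of this class computed alike: 0.5 kcal/mol around the barrier at M06-2X/def2-TZVP with the class's median added, as in eight of ten or more of these steps. This step's own sum, 42.5 kcal/mol, misses its barrier at ωB97M-V/def2-TZVP by 0.5 kcal/mol: within the allowance; with nothing added the two barriers lie 1.1 kcal/mol apart; this step is itself among the 73 steps counted.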